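I begin with the ring of six reacting atoms at the saddle point, and I write the step down so that I can count them: `O=[N+]([O-])/[CH:6]=[CH:9]/[CH:1]=[CH2:3].c1cc(C[CH:8]=[O:4])co1>>O=[N+]([O-])[C@@H:6]1[CH:9]=[CH:1][CH2:3][C@H:8](Cc2ccoc2)[O:4]1`.

C6, C9, C1 and C3 are the four carbons of the chain in `[CH2:3]=[CH:1]/[CH:9]=[CH:6]/[N+](=O)[O-]`. C6 carries the nitro group. C3 is the methylene end. C8 and O4 are the carbon and the oxygen of the carbonyl group in `O=CCc1ccoc1`. Those are my six atoms.

Now the bonds. C3-C8 forms. C6-O4 forms. C1-C9 rises to a double bond. C3-C1 drops to a single bond. C9-C6 drops to a single bond. C8-O4 drops to a single bond.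

The step drawn here, read from left to right, is a hetero-Diels-Alder reaction of a diene with a heterodienophile.

I need one set of structures to work on. The saddle point and the minima on both sides were optimised at B3LYP-D3(BJ)/def2-SVP in gas phase. Every other level here is a single point on those geometries.

My questions are plain. How high is the barrier at the geometry's own level? What does each other level give for the same saddle point? How far does each number stand from the first one?

One convention before any number: unless something else is named, an energy here is an electronic energy at B3LYP-D3(BJ)/def2-SVP in the gas phase and a barrier is counted from the separated molecules.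

I start at home, where the calculation gives a barrier of 20.1 kcal/mol above the separated molecules, in electronic energy at B3LYP-D3(BJ)/def2-SVP in the gas phase. Then come the single points, with the names that share a stem at the front. The first has a barrier of 30.8 kcal/mol above the separated molecules, in electronic energy at B3LYP/6-31G(d)//B3LYP-D3(BJ)/def2-SVP in the gas phase. The second gives a barrier of 24.8 kcal/mol above the separated molecules, in electronic energy at B3LYP-D3(BJ)/def2-TZVP//B3LYP-D3(BJ)/def2-SVP in the gas phase. I move on to the remaining levels. The third has a barrier of 18.2 kcal/mol above the separated molecules, in electronic energy at PBE0-D3(BJ)/def2-SVP//B3LYP-D3(BJ)/def2-SVP in the gas phase. The fourth gives a barrier of 23.2 kcal/mol above the separated molecules, in electronic energy at ωB97X-D/def2-SVP//B3LYP-D3(BJ)/def2-SVP in the gas phase. The fifth has a barrier of 24.4 kcal/mol above the separated molecules, in electronic energy at M06-2X/6-311+G(d,p)//B3LYP-D3(BJ)/def2-SVP in the gas phase.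

Next I look at the other end of the path. What does each level make of the product against the reactants? I keep the same order. The geometry's own level gives a reaction energy of -28.5 kcal/mol between the separate, relaxed molecules of the two sides, in electronic energy at B3LYP-D3(BJ)/def2-SVP in the gas phase. The first single point has a reaction energy of -19.7 kcal/mol between the separate, relaxed molecules of the two sides, in electronic energy at B3LYP/6-31G(d)//B3LYP-D3(BJ)/def2-SVP in the gas phase. The second gives a reaction energy of -21.0 kcal/mol between the separate, relaxed molecules of the two sides, in electronic energy at B3LYP-D3(BJ)/def2-TZVP//B3LYP-D3(BJ)/def2-SVP in the gas phase. The third has a reaction energy of -36.9 kcal/mol between the separate, relaxed molecules of the two sides, in electronic energy at PBE0-D3(BJ)/def2-SVP//B3LYP-D3(BJ)/def2-SVP in the gas phase. The fourth gives a reaction energy of -34.9 kcal/mol between the separate, relaxed molecules of the two sides, in electronic energy at ωB97X-D/def2-SVP//B3LYP-D3(BJ)/def2-SVP in the gas phase. The fifth has a reaction energy of -31.4 kcal/mol between the separate, relaxed molecules of the two sides, in electronic energy at M06-2X/6-311+G(d,p)//B3LYP-D3(BJ)/def2-SVP in the gas phase.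

Now I return to the barrier and set each single point against the geometry's own level, in the same order. From B3LYP-D3(BJ)/def2-SVP to B3LYP/6-31G(d)//B3LYP-D3(BJ)/def2-SVP the barrier, counted from the separated molecules, rises by 10.7 kcal/mol; both barriers are in electronic energy in the gas phase. Next, from B3LYP-D3(BJ)/def2-SVP to B3LYP-D3(BJ)/def2-TZVP//B3LYP-D3(BJ)/def2-SVP the barrier, counted from the separated molecules, rises by 4.7 kcal/mol; both barriers are in electronic energy in the gas phase. Then from B3LYP-D3(BJ)/def2-SVP to PBE0-D3(BJ)/def2-SVP//B3LYP-D3(BJ)/def2-SVP the barrier, counted from the separated molecules, falls by 1.9 kcal/mol; both barriers are in electronic energy in the gas phase. After that, from B3LYP-D3(BJ)/def2-SVP to ωB97X-D/def2-SVP//B3LYP-D3(BJ)/def2-SVP the barrier, counted from the separated molecules, rises by 3.1 kcal/mol; both barriers are in electronic energy in the gas phase. Finally, from B3LYP-D3(BJ)/def2-SVP to M06-2X/6-311+G(d,p)//B3LYP-D3(BJ)/def2-SVP the barrier, counted from the separated molecules, rises by 4.3 kcal/mol; both barriers are in electronic energy in the gas phase.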